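How high is the barrier when this palladium alkyl passes a hydrogen from its chain to the metal? The answer starts from the drawing: `[Pd:1]([Cl:2])(<-[P:4](C1CCCCC1)(C1CCCCC1)C1CCCCC1)[C@@H:6](C(=O)OC)[CH2:3]c1cc(c(cc1OCC1CCCC1)F)C(=O)NS(=O)(=O)C>>[PdH:1]<-1([Cl:2])(<-[CH:3](c2c(OCC3CCCC3)cc(c(c2)C(NS(C)(=O)=O)=O)F)=[CH:6]1C(=O)OC)<-[P:4](C1CCCCC1)(C1CCCCC1)C1CCCCC1`. The energies and coordinates are those of the neural network potential OrbMol v2. Reading outward from the metal, Pd1 is bonded to C6, which carries a methyl ester, and C6 is bonded to C3, which carries H3 and a benzene ring. That ring bears a cyclopentylmethoxy group beside the chain, a fluorine, and a carbonyl attached to the nitrogen of a methylsulfonyl amide. What happens here is the loss of a beta hydrogen from a palladium alkyl to the metal. At the start Pd1 carries tricyclohexylphosphine and chloride. By the drawing, Pd1-H3 forms, and C3-H3 breaks; C3 joins Pd1 as part of the bound alkene. The drawing leaves it out, but at the start H3 and C3 are already held by Pd1, an agostic contact.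

The drawing leaves several matters open. How far has H3 travelled from C3 by the top of the barrier, and how far has the bond between C3 and C6 turned into the alkene by then? Where do the ligands stand around Pd1 at each end of the step? On which sides of the new alkene do the ester and the benzene ring lie?

The account begins with the hydrogen. C3-H3 is 1.23 Å in the starting form and 1.64 Å at the top of the barrier. Pd1-H3 runs from 1.56 Å at the top of the barrier to 1.53 Å in the final form. The carbons of the chain follow. In the starting form Pd1-C3 is 2.26 Å, at the top of the barrier 2.23 Å. In the starting form Pd1-C6 is 2.05 Å, at the top of the barrier 2.15 Å, in the final form 2.28 Å. At the top of the barrier C6-C3 measures 1.41 Å; it is 1.48 Å in the starting form and 1.36 Å in the final form. The ligands on the metal complete the picture of the bond distances. In the starting form Pd1-P4 is 2.35 Å, at the top of the barrier 2.30 Å, in the final form 2.26 Å. Pd1-Cl2 moves from 2.32 Å in the starting form to 2.36 Å at the top of the barrier and to 2.41 Å in the final form. The questions of arrangement are settled next. At the start C6 stands across Pd1 from P4, at the end the former H3 from Cl2; forms with the ligands rearranged were not computed. The bound alkene ends with its two groups on one side of the double bond. The ester and the benzene ring stay on their carbons throughout, and the ether and the amide remain outside the bonds that change.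

The energies come last. OrbMol v2 was fitted to ωB97M-V/def2-TZVPD; a small network taught at that level on like steps corrected its electronic energies. Zero-point energy is missing from the electronic energies, and a hydrogen moves in this step. Counting starts at the starting minimum, with gas-phase electronic energy. The calculation returns an activation barrier of 1.9 kcal/mol. One starting conformer underlies the barrier. The second minimum sits 2.0 kcal/mol below the first. One barrier of the step, forward or back, is near the error of the method.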